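Notes to self on what a quoted barrier stands for, using one cycloaddition.

Start with the drawn structures. The diene `Cl[C:4]1=[CH:2][CH:6]=[CH:7]C1` is a five-membered ring with a chlorine on C4, one end of its diene unit; the other end, C7, carries only a hydrogen. The alkene `[CH2:9]=[C:8](F)C(=O)OC` has a fluorine and a methyl ester group on C8, while C9 is a plain methylene end. Two bonds form, C4-C9 and C7-C8. C2-C6 rises to a double bond, and C4-C2, C6-C7 and C9-C8 each drop to a single bond. The product is `COC(=O)[C@]1(F)C[C@]2(Cl)C=C[C@H]1C2`. At the transition state the reacting atoms form a ring of six atoms, endo, with the diene s-cis.

How high is the saddle point, and which quantity does that question ask for? Which kind of energy is meant, and from where does the count begin?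

Convention to fix before any value: the level is ωB97M-V/def2-TZVP//B3LYP-D3(BJ)/def2-SVP in the gas phase and the energies are given in electronic energy, unless something else is named; a barrier is counted from the separated molecules. In that convention the calculation finds a 14.7 kcal/mol barrier in electronic energy above the separated molecules at ωB97M-V/def2-TZVP//B3LYP-D3(BJ)/def2-SVP in the gas phase.

Now to what changes with the quantity that is quoted. Zero-point energy is the vibrational energy a molecule keeps even in its lowest vibrational state. With it included the same saddle point has a 16.2 kcal/mol barrier in electronic energy with zero-point energy above the separated molecules at ωB97M-V/def2-TZVP//B3LYP-D3(BJ)/def2-SVP in the gas phase. The next kind yields a 15.5 kcal/mol barrier in enthalpy above the separated molecules at ωB97M-V/def2-TZVP//B3LYP-D3(BJ)/def2-SVP in the gas phase. Then comes a 29.8 kcal/mol barrier in free energy (harmonic, 1 atm) above the separated molecules at ωB97M-V/def2-TZVP//B3LYP-D3(BJ)/def2-SVP in the gas phase. On the geometry level itself, going from electronic energy to free energy (harmonic, 1 atm) at B3LYP-D3(BJ)/def2-SVP in the gas phase raises the barrier, counted from the separated molecules, by 15.1 kcal/mol. Treating the low modes differently gives a 30.3 kcal/mol barrier in free energy (low modes after Grimme, 1 atm) above the separated molecules at ωB97M-V/def2-TZVP//B3LYP-D3(BJ)/def2-SVP in the gas phase. Changing the standard state as well leaves a 28.4 kcal/mol barrier in free energy (low modes after Grimme, 1 M) above the separated molecules at ωB97M-V/def2-TZVP//B3LYP-D3(BJ)/def2-SVP in the gas phase.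

Second question: what is the starting point of the count? With the other zero, the computed value is a 20.0 kcal/mol barrier in electronic energy above the complex of the two partners at ωB97M-V/def2-TZVP//B3LYP-D3(BJ)/def2-SVP in the gas phase. The free-energy version from this zero is a 23.9 kcal/mol barrier in free energy (harmonic, 1 atm) above the complex of the two partners at ωB97M-V/def2-TZVP//B3LYP-D3(BJ)/def2-SVP in the gas phase. How far apart do the two zeros lie on the geometry level? There, counted from the complex of the two partners the barrier in electronic energy at B3LYP-D3(BJ)/def2-SVP in the gas phase is 8.2 kcal/mol higher than counted from the separated molecules. One caution: in a basis of this size each partner borrows the other's basis functions once the two are close, which lowers the complex and the transition state by a few kcal/mol against the separated molecules (basis-set superposition).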